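`CCCC(=O)[N:4]1[CH:1]=[CH:2][CH2:6]1`

Start with the nitrogen, N4. It carries the acyl group, a carbonyl bearing a straight propyl chain, and it also sits in a ring. The ring of the reactant has four atoms. On one side N4 is bonded to C1, and C1 is joined by a double bond to C2. On the other side N4 is bonded to C6, a methylene carbon, and C6 is bonded to C2. The reaction as drawn is `CCCC(=O)[N:4]1[CH:1]=[CH:2][CH2:6]1>>CCCC(=O)/[N:4]=[CH:1]/[CH:2]=[CH2:6]`.

The step drawn here, read from left to right, is a ring opening of N-acyl-2-azetines to N-acyl-1-azadienes.

Reading across the arrow, N4-C6 breaks. N4-C1 rises to a double bond, C2-C6 rises to a double bond, and C1-C2 drops to a single bond. How high is the barrier to this step? And when somebody quotes that barrier, which number do they mean: counted from which structure, by which method, and with what around the molecule?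

We need one reference number to begin with, and the convention is this: unless something else is named, barriers are counted from the reactant at its lowest located minimum and given in electronic energy, in the gas phase, at ωB97M-V/def2-TZVP//B3LYP-D3(BJ)/def2-SVP. On that footing the saddle point carries a 37.6 kcal/mol barrier in electronic energy above the reactant at its lowest located minimum at ωB97M-V/def2-TZVP//B3LYP-D3(BJ)/def2-SVP in the gas phase.

Only one molecule goes in here, so the question of the starting point concerns the reactant alone. The minimum sitting directly at the reactant end of the path is a starting point of its own. From there the same saddle point carries a 36.8 kcal/mol barrier in electronic energy above the minimum at the reactant end of the path at ωB97M-V/def2-TZVP//B3LYP-D3(BJ)/def2-SVP in the gas phase.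

Now hold the structures still and change only the method used for the energy. Keeping the structures of the saddle point and of the minima on both sides as B3LYP-D3(BJ)/def2-SVP gave them, the barrier in electronic energy above the reactant at its lowest located minimum in the gas phase is 36.6 kcal/mol at B3LYP-D3(BJ)/def2-SVP, 40.2 kcal/mol at M06-2X/6-31G(d), 38.3 kcal/mol at PBE0-D3(BJ)/def2-TZVP, 42.1 kcal/mol at ωB97X-D/def2-SVP and 37.6 kcal/mol at ωB97M-V/def2-TZVP. How far does each method move the number away from the level that supplied the structures? Take them in turn. From B3LYP-D3(BJ)/def2-SVP to M06-2X/6-31G(d)//B3LYP-D3(BJ)/def2-SVP the barrier, counted from the reactant at its lowest located minimum, rises by 3.6 kcal/mol; both barriers are in electronic energy in the gas phase. Then, from B3LYP-D3(BJ)/def2-SVP to PBE0-D3(BJ)/def2-TZVP//B3LYP-D3(BJ)/def2-SVP the barrier, counted from the reactant at its lowest located minimum, rises by 1.7 kcal/mol; both barriers are in electronic energy in the gas phase. And from B3LYP-D3(BJ)/def2-SVP to ωB97X-D/def2-SVP//B3LYP-D3(BJ)/def2-SVP the barrier, counted from the reactant at its lowest located minimum, rises by 5.5 kcal/mol; both barriers are in electronic energy in the gas phase.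

What happens when a solvent surrounds the molecule? Two solvents were tried, each with two continuum treatments. Going from the gas phase to a conductor-like polarizable continuum model of acetonitrile at B3LYP-D3(BJ)/def2-SVP, in electronic energy, moves the barrier, counted from the reactant at its lowest located minimum, by 0.9 kcal/mol: the two values count as about the same, and going from the gas phase to the SMD (solvation model based on density) continuum model of acetonitrile at B3LYP-D3(BJ)/def2-SVP, in electronic energy, moves the barrier, counted from the reactant at its lowest located minimum, by 0.3 kcal/mol: the two values count as about the same. Now the other solvent. Going from the gas phase to a conductor-like polarizable continuum model of toluene at B3LYP-D3(BJ)/def2-SVP, in electronic energy, moves the barrier, counted from the reactant at its lowest located minimum, by 0.5 kcal/mol: the two values count as about the same, and going from the gas phase to the SMD (solvation model based on density) continuum model of toluene at B3LYP-D3(BJ)/def2-SVP, in electronic energy, moves the barrier, counted from the reactant at its lowest located minimum, by 0.3 kcal/mol: the two values count as about the same.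

Where does the step lead? The ring is gone in the product, `[CH2:6]=[CH:2]/[CH:1]=[N:4]/C(=O)CCC`, an open chain with the acyl group still on N4. The step shows a reaction energy of -10.6 kcal/mol in electronic energy between the minima at the two ends of the path at B3LYP-D3(BJ)/def2-SVP in the gas phase. It also shows a reaction energy of -10.0 kcal/mol in electronic energy between the minima at the two ends of the path at ωB97M-V/def2-TZVP//B3LYP-D3(BJ)/def2-SVP in the gas phase.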